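What the forecaster had to go on: the structures, the bonds that change, the level, the medium and the question asked. What it lacked: every number from the calculation. So I start where it started, with the drawing: `c1ccc([C:1]#[N+:3][S-:4])cc1.CS[C:5]#[CH:6]>>CS[c:5]1[c:1](-c2ccccc2)[n:3][s:4][cH:6]1`.

As drawn, from left to right, this step is a 1,3-dipolar cycloaddition of a nitrile sulfide to an alkyne.

Reading the partners off the drawing, partner A is `[S-:4][N+:3]#[C:1]c1ccccc1`, which bears C1, N3 and S4, and partner B is `[CH:6]#[C:5]SC`, which bears C5 and C6. The phenyl group sits on C1, the methylthio group sits on C5, and C6 is the alkyne's end carbon, which carries the hydrogen. Two bonds form, C1-C5 and S4-C6. The product has a five-membered ring.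

Now the forecaster's line of thought, kept apart from the results. The forecaster thought the thioether lone pair would push electron density toward C6, and it pictured C6 reaching for the soft sulfur S4 while C5 would take up the harder carbon end C1. The forecaster reasoned that diffuse sulfur would begin bonding from a distance, so S4-C6 should be the longer of the two contacts at the saddle point. The forecaster reasoned that no bond would break outright and that both new bonds would still be long there, and it concluded that the transition state should be early. The forecaster also reasoned that a reactive dipole and a thioether-activated alkyne should ease the barrier from the preformed complex.

On to the calculation, beginning with the overall shape: the path runs in one stage. The optimised saddle point has C1-C5 at 2.38 Å at the transition state, and the path ends with C1-C5 at 1.46 Å at the product end of the path. The blind forecast of 2.25 Å for C1-C5 at the transition state proved 0.13 Å too short, which counts as a hit.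

Next, the sulfur side of the ring. The saddle point has S4-C6 at 2.62 Å, and the path ends with S4-C6 at 1.72 Å at the product end of the path. The blind forecast of 2.55 Å for S4-C6 at the transition state proved 0.07 Å too short, which counts as a hit.

Distances only go so far, so bond orders come next, and I need to pin down what they mean. The bond orders are of Wiberg's kind, in the IAO basis and the charges are IAO charges, at B3LYP-D3(BJ)/def2-SVP. Among the forming bonds, the bond order of S4-C6 at the transition state, 0.27, is larger than that of C1-C5, 0.20. In the partners' own frameworks, the saddle point has a bond order of 2.19 for C1-N3 at the transition state and a bond order of 2.52 for C5-C6. Then progress: C1-C5 has covered 17% of the way to its product bond order, and S4-C6 has covered 23% of the way to its product bond order. The two forming bonds have made 20% of their change in bond order on average, with a synchronicity of 0.86 at the transition state. The blind forecast that the transition state would be early holds: this is an early transition state.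

One charge worth noting for later is the one on the sulfur end. The path starts with a charge of -0.11 e on S4 at the reactant end of the path and the saddle point carries a charge of 0.05 e on S4 at the transition state.

Energies last, and the convention needs fixing before any of them. What follows is electronic energy at M06-2X/def2-TZVP on geometries from B3LYP-D3(BJ)/def2-SVP in the gas phase, with each barrier counted from the complex of the two partners, wherever nothing else is named. Splitting the saddle point into its two distorted partners, the 12.7 kcal/mol of electronic energy to distort partner A, the 9.0 kcal/mol of electronic energy to distort partner B and the electronic interaction energy of -15.7 kcal/mol between them add up to the barrier of 6.0 kcal/mol in electronic energy above the separated molecules at B3LYP-D3(BJ)/def2-SVP in the gas phase.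

Two further checks come next. At B3LYP-D3(BJ)/def2-SVP, in electronic energy, the SMD (solvation model based on density) continuum model of toluene in place of the gas phase raises the barrier, counted from the separated molecules, by 2.0 kcal/mol. At B3LYP-D3(BJ)/def2-SVP, in electronic energy, the SMD (solvation model based on density) continuum model of acetonitrile in place of the gas phase raises the barrier, counted from the separated molecules, by 2.7 kcal/mol.

Across the whole step, the calculation has a reaction energy that comes to -72.7 kcal/mol between the minima at the two ends of the path, in electronic energy at M06-2X/def2-TZVP//B3LYP-D3(BJ)/def2-SVP in the gas phase.

Finally, the climb from the complex itself, the quantity I care about most in these notes. The computed value is a 17.0 kcal/mol barrier above the complex of the two partners, in electronic energy at M06-2X/def2-TZVP//B3LYP-D3(BJ)/def2-SVP in the gas phase. The blind forecast of 14.0 kcal/mol for the barrier in electronic energy above the complex of the two partners at M06-2X/def2-TZVP//B3LYP-D3(BJ)/def2-SVP in the gas phase proved 3.0 kcal/mol too low.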